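The first reactant is `O[C:6](O)=[N+:7]=[CH-:2]`. Its carbon C6 bears two hydroxyl groups and is drawn with a double bond to N7, which carries a formal positive charge. N7 is drawn with a second double bond to C2, a terminal carbon with one hydrogen and a formal negative charge. The second reactant is the hydrogen molecule, `[H][H]`, made of Ha and Hb.

The product is `O[CH:6](O)[N:7]=[CH2:2]`. Here C2 holds Ha and has become a methylene end, still drawn with a double bond to N7. C6 holds Hb beside its two hydroxyl groups. Read against the reactants, C2-Ha forms, C6-Hb forms, and Ha-Hb breaks. C6-N7 drops to a single bond. The formal charges on N7 and C2 are gone in the product.

Several things are open. Where do the atoms stand near the reactant end of the path, and what is the energy there? Where along the path does the transition state lie, and how high is it? Does the path run through one stage or through several? How do the breaking bond and the new bond at C2 compare at the transition state? And where do the atoms stand near the product end?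

Two conventions are needed for the answers. For what is counted in the bonds, bond orders are Wiberg bond orders in the IAO basis and charges are IAO charges. For the energies, the level is B3LYP-D3(BJ)/def2-SVP in the gas phase and the energies are given in electronic energy, unless something else is named; a barrier is counted from the complex of the two partners.

Start near the reactant end and look at the distances from Ha to C2 and from Hb to C6, and at the bond within the hydrogen molecule. In the calculation, at 5% of the stretch of the path in which the bonds change the electronic energy at B3LYP-D3(BJ)/def2-SVP in the gas phase is 4.0 kcal/mol above the complex of the two partners, with C2-Ha at 2.02 Å (bond order 0.09), C6-Hb at 2.37 Å (0.03), Ha-Hb at 0.79 Å (0.90).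

The next thing to look for is the top of the path. According to the computed profile, the transition state comes at 43% of the stretch of the path in which the bonds change. As for its character, judged by how far the bond changes have come, the transition state is early.

How high is that top? The climb comes out as an 8.7 kcal/mol barrier in electronic energy above the complex of the two partners at B3LYP-D3(BJ)/def2-SVP in the gas phase. Energies recomputed on the same geometries give an 11.2 kcal/mol barrier in electronic energy above the complex of the two partners at ωB97M-V/def2-TZVP//B3LYP-D3(BJ)/def2-SVP in the gas phase.

Is there any resting place between the reactants and the product? On this question, the path runs in one stage.

How do Ha-Hb and C2-Ha stand relative to each other at the top? By their bond orders, Ha-Hb and C2-Ha are about equally far along at the transition state.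

What remains is the product end, where the same three distances are worth reading again, along with the energy. The calculation finds that at 98% of the stretch of the path in which the bonds change the electronic energy at B3LYP-D3(BJ)/def2-SVP in the gas phase is 41.3 kcal/mol below the complex of the two partners, with C2-Ha at 1.13 Å (bond order 0.90), C6-Hb at 1.27 Å (0.82), Ha-Hb at 1.61 Å (0.04).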